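`C[Si](C)(C)[C@H:7]1[C:3](=O)[CH:5]=[C:2]1c1ccoc1`

The four-membered ring is the place to look. C7 carries the trimethylsilyl group and one hydrogen, and it is bonded to the carbonyl carbon C3. C2 carries the furan ring. C5 carries one hydrogen, is joined to C3 on one side and has a double bond to C2 on the other. C2 is also bonded to C7, and that closes the ring.

The step as drawn is `C[Si](C)(C)[C@H:7]1[C:3](=O)[CH:5]=[C:2]1c1ccoc1>>C[Si](C)(C)/[CH:7]=[C:2](/c1ccoc1)[CH:5]=[C:3]=O`.

The step drawn here, read from left to right, is an electrocyclic ring opening of a cyclobutenone to a vinylketene.

Reading the two sides against each other, C3-C7 breaks. C5-C2 drops to a single bond, while C3-C5 and C2-C7 each rise to a double bond. The silyl group stays on C7, the furan ring stays on C2, and the oxygen stays on C3.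

A synthetic chemist wants two plain answers from this. How high is the barrier to the opening, and how far does that number differ from one level of theory to another?

The saddle point and the minima on both sides were optimised at B3LYP-D3(BJ)/def2-SVP, in the gas phase. Each other level below is a single point on those geometries. For the energies, what follows is electronic energy at B3LYP-D3(BJ)/def2-SVP in the gas phase wherever nothing else is named, with each barrier counted from the reactant at its lowest located minimum.

The ring opening takes a 22.3 kcal/mol barrier in electronic energy above the reactant at its lowest located minimum at B3LYP-D3(BJ)/def2-SVP in the gas phase. The two sides of the step stand apart by a 2.7 kcal/mol reaction energy in electronic energy between the separate, relaxed molecules of the two sides at B3LYP-D3(BJ)/def2-SVP in the gas phase.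

Next comes B3LYP/def2-SVP, the same name with the dispersion term left off. The calculation there gives a 22.9 kcal/mol barrier in electronic energy above the reactant at its lowest located minimum at B3LYP/def2-SVP//B3LYP-D3(BJ)/def2-SVP in the gas phase, beside a 2.1 kcal/mol reaction energy in electronic energy between the separate, relaxed molecules of the two sides at B3LYP/def2-SVP//B3LYP-D3(BJ)/def2-SVP in the gas phase. At B3LYP-D3(BJ)/def2-SVP, in electronic energy, the D3(BJ) dispersion term moves the barrier, counted from the reactant at its lowest located minimum, by 0.6 kcal/mol, which counts as about the same.

The next three levels carry one functional's name and differ in basis set. The opening now comes out with a 25.8 kcal/mol barrier in electronic energy above the reactant at its lowest located minimum at M06-2X/6-31G(d)//B3LYP-D3(BJ)/def2-SVP in the gas phase, alongside a 4.6 kcal/mol reaction energy in electronic energy between the separate, relaxed molecules of the two sides at M06-2X/6-31G(d)//B3LYP-D3(BJ)/def2-SVP in the gas phase. Going from B3LYP-D3(BJ)/def2-SVP to M06-2X/6-31G(d)//B3LYP-D3(BJ)/def2-SVP, in electronic energy in the gas phase, raises the barrier, counted from the reactant at its lowest located minimum, by 3.5 kcal/mol.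

The second of the three has a 24.7 kcal/mol barrier in electronic energy above the reactant at its lowest located minimum at M06-2X/6-311+G(d,p)//B3LYP-D3(BJ)/def2-SVP in the gas phase, with a 2.7 kcal/mol reaction energy in electronic energy between the separate, relaxed molecules of the two sides at M06-2X/6-311+G(d,p)//B3LYP-D3(BJ)/def2-SVP in the gas phase. Going from B3LYP-D3(BJ)/def2-SVP to M06-2X/6-311+G(d,p)//B3LYP-D3(BJ)/def2-SVP, in electronic energy in the gas phase, raises the barrier, counted from the reactant at its lowest located minimum, by 2.4 kcal/mol.

The third arrives at a 24.0 kcal/mol barrier in electronic energy above the reactant at its lowest located minimum at M06-2X/def2-TZVP//B3LYP-D3(BJ)/def2-SVP in the gas phase, with a 1.6 kcal/mol reaction energy in electronic energy between the separate, relaxed molecules of the two sides at M06-2X/def2-TZVP//B3LYP-D3(BJ)/def2-SVP in the gas phase. Going from B3LYP-D3(BJ)/def2-SVP to M06-2X/def2-TZVP//B3LYP-D3(BJ)/def2-SVP, in electronic energy in the gas phase, raises the barrier, counted from the reactant at its lowest located minimum, by 1.7 kcal/mol.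

One level remains, under another functional's name and with the basis set of the third. It reaches a 24.4 kcal/mol barrier in electronic energy above the reactant at its lowest located minimum at ωB97M-V/def2-TZVP//B3LYP-D3(BJ)/def2-SVP in the gas phase, next to a 3.7 kcal/mol reaction energy in electronic energy between the separate, relaxed molecules of the two sides at ωB97M-V/def2-TZVP//B3LYP-D3(BJ)/def2-SVP in the gas phase. Going from B3LYP-D3(BJ)/def2-SVP to ωB97M-V/def2-TZVP//B3LYP-D3(BJ)/def2-SVP, in electronic energy in the gas phase, raises the barrier, counted from the reactant at its lowest located minimum, by 2.1 kcal/mol.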